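How high is the barrier for `Cc1ccc([B:1](C)[CH2:5][C:6]#[N:7])cc1>>Cc1ccc([B:1](C)[N:7]=[C:6]=[CH2:5])cc1`, and what does its transition state look like?

On seeing these structures, the forecaster thought that B1 should be quite electrophilic, with an empty p-orbital and only weakly donating groups around it. Let me pause there and read the drawing itself with you. B1 carries a methyl group, an aryl ring and C5. C5 is a methylene carbon joined to C6, and C6 is the carbon of the cyano group, with N7 at its end. The step drawn here, read from left to right, is a 1,3 shift of boron from carbon to nitrogen in alpha-boryl nitriles. In the drawn product, B1-N7 forms and B1-C5 breaks. C5-C6 rises to a double bond and C6-N7 drops to a double bond.

Now go back to the forecaster, who had only this much to work with. The forecaster reasoned that the lone pair of N7 would aim along the carbon-nitrogen axis, away from B1. It reasoned that the nitrile would have to bend and the boron swing over before that lone pair could reach the empty orbital. The forecaster judged that this bending would cost energy, and that bridging across a nearly linear nitrile carbon would cost more. Against that, the forecaster expected a strong new boron-nitrogen bond with some donation from nitrogen into boron. These opposing terms would settle the height of the barrier.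

The same picture led on to the geometry. The forecaster expected B1-C5 to be stretched well beyond its normal length at the transition state. It expected B1-N7 to be largely formed there but still long. The forecaster reasoned that bond breaking and bond making would both stand roughly midway, and that the transition state should therefore sit centrally between reactant and product.

Let us now turn to the calculation and take your questions in order. Energies come first, and they need a stated footing. The setting, unless another is named: electronic energy, ωB97M-V/def2-TZVP//B3LYP-D3(BJ)/def2-SVP, the gas phase, with a barrier measured from the reactant at its lowest located minimum. Start with the two ends of the step. The conversion comes with a reaction energy of 0.1 kcal/mol at ωB97M-V/def2-TZVP//B3LYP-D3(BJ)/def2-SVP in the gas phase, in electronic energy, between the reactant and the product, each at its lowest located minimum. Now for the climb between those ends. The calculation puts the summit at a barrier of 27.8 kcal/mol at ωB97M-V/def2-TZVP//B3LYP-D3(BJ)/def2-SVP in the gas phase, in electronic energy, above the reactant at its lowest located minimum. The blind forecast of 25.0 kcal/mol for the barrier in electronic energy above the reactant at its lowest located minimum at ωB97M-V/def2-TZVP//B3LYP-D3(BJ)/def2-SVP in the gas phase proved 2.8 kcal/mol too low.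

Next come the distances, one bond at a time. Take the bond that breaks. The reactant has a B1-C5 distance of 1.61 Å at the reactant end of the path. The optimised saddle point has a B1-C5 distance of 2.05 Å at the transition state. The forecast of 2.05 Å for B1-C5 proved exactly right, which counts as a hit.

Then take the bond that forms. The product has a B1-N7 distance of 1.41 Å at the product end of the path. The saddle point shows a B1-N7 distance of 1.72 Å at the transition state. The forecast of 1.85 Å for B1-N7 proved 0.13 Å too long, which counts as a hit.

That leaves the second half of your question, the look of the transition state. To describe it we need one more convention. Bond orders are Wiberg bond orders in the IAO basis and charges are IAO charges, at B3LYP-D3(BJ)/def2-SVP. The saddle point carries a single imaginary frequency of 296i cm-1. Of the stretching of the two forming and breaking bonds in the imaginary mode, B1-N7 makes up 24%, and of the stretching of the two forming and breaking bonds in the imaginary mode, B1-C5 makes up 76%. Its structure has B1-N7 with a bond order of 0.58 at the transition state and B1-C5 with a bond order of 0.44. Along the carbon chain it has C5-C6 with a bond order of 1.37 and C6-N7 with a bond order of 2.21. Now we can ask how far each changing bond has travelled. B1-N7 has covered 46% of the way to its product bond order, and B1-C5 has covered 59% of the way to its product bond order. On average the two forming and breaking bonds stand at 53% of their change in bond order. The two bonds also come with a synchronicity of 0.87 at the transition state. Along the path the bonds change in one stage. The blind forecast that the transition state would be central holds: the saddle point is central.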